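Start with the rings, for your question, how much it takes to bend this ether ring out of its chair, begins there. Here is the molecule: `c1c2c(ccc1Oc1ccccc1)N=C(N)N(C2)[C@H:5]([C@H:3]1[CH2:6][O:4][CH2:2][CH2:7][CH2:1]1)CCC(N(C1CCCCC1)C)=O`. The ether ring runs C3-C6-O4-C2-C7-C1 and closes back on C3, and its one substituent hangs from C3 through the single bond C3-C5. C5 is a branch point: it holds a ring nitrogen of a cyclic guanidine fused to a benzene ring, and a chain of methylene groups ending in an amide. The benzene ring carries a phenoxy group, an oxygen bridge to a phenyl ring, and the amide nitrogen carries a methyl group and a cyclohexyl ring. The moving part is the ether ring. The motion is a tetrahydropyran ring passing out of its chair. In the chair, C5 on C3 is equatorial. Energies and structures come from a neural network potential named OrbMol v2.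

Before anything was computed, a forecaster looked only at this drawing. The forecaster began from the chair, where the ring carried almost no strain and the large branch pointed away from it. Leaving that chair meant passing through a region where several ring torsions flattened together and neighbouring bonds eclipsed, a toll the forecaster took from cyclohexane and adjusted only a little, since the oxygen removed hydrogens and shortened two bonds around O4. The branch seemed likely to add a little at the top, as flattening at C3 pushed C5 toward the hydrogens on C1 and C6 and tightened the gauche contacts with the heterocycle. Still, the forecaster reasoned, the flexible sites of the twist form and the rotation about C3-C5 offered relief, which kept that extra cost small. The product was taken as a familiar step above the chair, with C5 settling into a pseudo-equatorial site and adding a touch more. Dispersion between the folded side groups and the ring might have pushed this either way, yet the forecaster saw no strong new attraction, for the amino group was the only good donor and sat too far from the ring oxygen to matter.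

A chair stands at the start and a twist-boat at the end. In the chair the total pucker of the ring is 0.56 Å, at the transition state 0.58 Å, in the twist-boat 0.78 Å. Counting starts at the first minimum, with gas-phase electronic energy, unless said otherwise. The calculation finds a climb of 10.1 kcal/mol in electronic energy to the saddle point and a barrier of 10.8 kcal/mol in free energy at 298 K, low modes treated after Grimme. The path started from a single initial conformer. The guess for the barrier in electronic energy, 11.0 kcal/mol, was 0.9 kcal/mol too high. The step ends 5.2 kcal/mol above its start in electronic energy. In free energy at 298 K, the end minus the start is 5.9 kcal/mol. The guess for end minus start in electronic energy, 6.0 kcal/mol, came out 0.8 kcal/mol too high. The potential aims to copy ωB97M-V/def2-TZVPD. The ring then faces a return barrier of 4.9 kcal/mol in electronic energy. Other ways out of this chair, and the other chair, were not computed.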